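`[CH2:9]=[S+:6][O-:1].CC/[CH:3]=[CH:5]/C=O`

Reading the alkene first: C3 carries an ethyl group and C5 carries a formyl group. On the other partner, C9 is a methylene end double-bonded to S6, and S6 is bonded to O1, with a formal positive charge on S6 and a formal negative charge on O1. The reaction as drawn: `[CH2:9]=[S+:6][O-:1].CC/[CH:3]=[CH:5]/C=O>>CC[C@@H:3]1[O:1][S:6][CH2:9][C@H:5]1C=O`.

As drawn, from left to right, this step is a 1,3-dipolar cycloaddition of a sulfine (a thiocarbonyl oxide) to an alkene.

Two bonds form, C9-C5 and O1-C3. C9-S6 drops to a single bond, and C5-C3 drops to a single bond. The drawn product has a ring of five atoms, in the sequence C3, O1, S6, C9, C5.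

The saddle point is the exo one, with the formyl group s-trans to the reacting C5-C3 double bond. It and the minima on both sides were optimised at B3LYP-D3(BJ)/def2-SVP; every other level here is a single point on those geometries. Two things are open. How high is the barrier at each level? And what does each move away from the geometry's own level do to that number?

The level is B3LYP-D3(BJ)/def2-SVP in the gas phase and the energies are given in electronic energy, unless something else is named; a barrier is counted from the separated molecules.

Shifts come first. I start with the basis set, keeping the functional. Going from B3LYP-D3(BJ)/def2-SVP to B3LYP-D3(BJ)/def2-TZVP//B3LYP-D3(BJ)/def2-SVP, in electronic energy in the gas phase, raises the barrier, counted from the separated molecules, by 7.9 kcal/mol. Next, another functional on that basis set. Going from B3LYP-D3(BJ)/def2-SVP to PBE0-D3(BJ)/def2-TZVP//B3LYP-D3(BJ)/def2-SVP, in electronic energy in the gas phase, raises the barrier, counted from the separated molecules, by 7.0 kcal/mol. Then a third functional, on a different basis set. Going from B3LYP-D3(BJ)/def2-SVP to M06-2X/6-311+G(d,p)//B3LYP-D3(BJ)/def2-SVP, in electronic energy in the gas phase, raises the barrier, counted from the separated molecules, by 4.1 kcal/mol. The last level shares that basis set. Going from B3LYP-D3(BJ)/def2-SVP to ωB97X-D/6-311+G(d,p)//B3LYP-D3(BJ)/def2-SVP, in electronic energy in the gas phase, raises the barrier, counted from the separated molecules, by 7.2 kcal/mol.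

Now the barriers themselves, in the same sequence. The starting point for my notes is a barrier in electronic energy above the separated molecules at B3LYP-D3(BJ)/def2-SVP in the gas phase that comes to 8.7 kcal/mol. Then comes a barrier in electronic energy above the separated molecules at B3LYP-D3(BJ)/def2-TZVP//B3LYP-D3(BJ)/def2-SVP in the gas phase that comes to 16.6 kcal/mol. Next stands a barrier in electronic energy above the separated molecules at PBE0-D3(BJ)/def2-TZVP//B3LYP-D3(BJ)/def2-SVP in the gas phase that comes to 15.7 kcal/mol. After that the calculation has a barrier in electronic energy above the separated molecules at M06-2X/6-311+G(d,p)//B3LYP-D3(BJ)/def2-SVP in the gas phase that comes to 12.8 kcal/mol. The last entry is a barrier in electronic energy above the separated molecules at ωB97X-D/6-311+G(d,p)//B3LYP-D3(BJ)/def2-SVP in the gas phase that comes to 16.0 kcal/mol.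

Now the far end of the path, product against reactants. The calculation starts here from a reaction energy of -41.2 kcal/mol in electronic energy between the separate, relaxed molecules of the two sides at B3LYP-D3(BJ)/def2-SVP in the gas phase. Then comes a reaction energy of -24.0 kcal/mol in electronic energy between the separate, relaxed molecules of the two sides at B3LYP-D3(BJ)/def2-TZVP//B3LYP-D3(BJ)/def2-SVP in the gas phase. Next stands a reaction energy of -32.9 kcal/mol in electronic energy between the separate, relaxed molecules of the two sides at PBE0-D3(BJ)/def2-TZVP//B3LYP-D3(BJ)/def2-SVP in the gas phase. After that there is a reaction energy of -45.4 kcal/mol in electronic energy between the separate, relaxed molecules of the two sides at M06-2X/6-311+G(d,p)//B3LYP-D3(BJ)/def2-SVP in the gas phase. The last entry is a reaction energy of -40.6 kcal/mol in electronic energy between the separate, relaxed molecules of the two sides at ωB97X-D/6-311+G(d,p)//B3LYP-D3(BJ)/def2-SVP in the gas phase. Outside that comparison, ωB97M-V/def2-TZVP, which benchmarks usually find more accurate, gives this step a barrier of 19.2 kcal/mol and a reaction energy of -33.4 kcal/mol on the same geometries.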